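Two bonds have to be made in `COC/[CH:2]=[CH:6]/COC/[CH:1]=[CH:8]/[CH:9]=[CH2:3]>>COC[C@H:2]1[CH2:3][CH:9]=[CH:8][C@H:1]2COC[C@@H:6]21`: C3-C2 and C1-C6. None has to be broken outright, and the remaining changes are changes of order. Each of C3-C9, C8-C1 and C2-C6 drops to a single bond, and C9-C8 rises to a double bond. Reading the reactant from its open end, C3 is a terminal methylene carbon doubly bonded to C9. C9 is joined by a single bond to C8, and C8 is doubly bonded to C1, so C3, C9, C8 and C1 make up a conjugated diene. C1 carries a methylene group whose carbon is bound to an ether oxygen, and a second methylene group runs from that oxygen to C6. C6 is doubly bonded to C2, and C2 bears a methoxymethyl group. The diene and the alkene thus belong to one molecule, tied by a tether of three atoms: carbon, oxygen, carbon. The cycloaddition is therefore intramolecular. The new bonds C3-C2 and C1-C6 tie the two ends of the diene, C3 and C1, to C2 and C6. In the product, C2, C3, C9, C8, C1 and C6 make up a six-membered carbocycle that holds one double bond, C9-C8. C1, C6, the two methylene carbons of the tether and the oxygen make up a five-membered ring, fused to the carbocycle along C1-C6. The methoxymethyl group stays on C2, now a ring carbon bonded to C3 and C6. C1, C2 and C6 are stereocentres in the product. The shape of the transition state of this step is trans.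

Energies are electronic, at B3LYP-D3(BJ)/def2-SVP; the barrier is counted from the minimum at the reactant end of the path; each number in a solvent rests on single points at the gas-phase geometries and is set against the gas phase; 0.5 kcal/mol or less counts as about the same. For this step the calculation finds a barrier of 18.4 kcal/mol in the gas phase. With the conductor-like model, acetonitrile lowers the barrier by 0.1 kcal/mol; toluene leaves it unchanged to the tenth of a kcal/mol: both count as about the same as in the gas phase. With SMD, acetonitrile leaves the barrier unchanged to the tenth of a kcal/mol; toluene raises it by 0.1 kcal/mol: both count as about the same as in the gas phase. Which of the two continuum models is used, the conductor-like one or SMD, moves the barrier by no more than 0.5 kcal/mol for either solvent. Charges are IAO charges. The labelled atoms as drawn are the six carbons C1, C2, C3, C6, C8 and C9, at which C3-C2 and C1-C6 form, each of C3-C9, C8-C1 and C2-C6 drops to a single bond, and C9-C8 rises to a double bond. Signs aside, the labelled atoms bear about as much charge at the transition state as at the reactant end of the path. Take 100 steps computed alike whose labelled atoms bear about as much charge, signs aside, at the transition state: acetonitrile in the conductor-like model lowers the barrier in 55 of them, leaves it about the same in 33 and raises it in 12; this step is among the 33 with about the same barrier; in SMD acetonitrile leaves this step's barrier about the same.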